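In `C[C:1](=[O:8])/[CH:6]=[C:3](\[CH3:5])[Si](C)(C)C`, C3 carries a trimethylsilyl group and a methyl group, C5, and is doubly bonded to C6. C6 is joined to the carbonyl carbon C1, which bears O8 and a second methyl group. H5 is one of the three hydrogens on C5. Read as drawn, the step is `C[Si](C)(C)/[C:3](=[CH:6]/[C:1](C)=[O:8])[CH3:5]>>C[Si](C)(C)[C:3](/[CH:6]=[C:1](/C)[OH:8])=[CH2:5]`.

As drawn, from left to right, this step is a [1,5] sigmatropic shift of hydrogen from a methyl group, cis to the carbonyl group, to the oxygen of an enone or enal, giving a dienol.

H5-C5 breaks and H5-O8 forms. C5-C3 rises to a double bond, C6-C1 rises to a double bond, C3-C6 drops to a single bond and C1-O8 drops to a single bond.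

From these structures the forecaster mistakenly reasoned that the bond to be broken was a strong, unactivated carbon-hydrogen bond on a methyl group, when that methyl group is in fact allylic and so activated. The forecaster expected the silyl group on C3 to stabilise the developing double bond to C5 somewhat. It also expected the extended conjugation of the product to help the transition state a little. The forecaster concluded that the need to break the methyl carbon-hydrogen bond largely would outweigh both aids.

For the energy of the whole step, the forecaster reasoned that the product traded a carbon-oxygen double bond and a carbon-hydrogen bond for an oxygen-hydrogen bond and a carbon-carbon double bond. The forecaster assumed that ketone-to-enol conversions normally ran uphill. It expected the conjugation of the dienol through two double bonds to recover part of that enol penalty. The forecaster thought that the silyl group on a vinylic carbon would favour the new methylene. It concluded that these gains would offset the penalty only in part.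

To put energies on the step: here the level is ωB97M-V/def2-TZVP//B3LYP-D3(BJ)/def2-SVP in the gas phase, energies are told in electronic energy and a barrier is measured from the reactant at its lowest located minimum, save where something else is named.

The calculation finds a barrier of 31.4 kcal/mol in electronic energy above the reactant at its lowest located minimum at ωB97M-V/def2-TZVP//B3LYP-D3(BJ)/def2-SVP in the gas phase.

The blind forecast of 33.0 kcal/mol for the barrier in electronic energy above the reactant at its lowest located minimum at ωB97M-V/def2-TZVP//B3LYP-D3(BJ)/def2-SVP in the gas phase came out 1.6 kcal/mol too high, which counts as a hit.

The same saddle point can be quoted in other kinds of energy. Zero-point vibration enters first, with a barrier of 28.8 kcal/mol in electronic energy with zero-point energy above the reactant at its lowest located minimum at ωB97M-V/def2-TZVP//B3LYP-D3(BJ)/def2-SVP in the gas phase. Thermal terms then give a barrier of 28.1 kcal/mol in enthalpy above the reactant at its lowest located minimum at ωB97M-V/def2-TZVP//B3LYP-D3(BJ)/def2-SVP in the gas phase.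

The free energy of activation is the difference in free energy between the transition state and the reactant, the quantity that enters the rate constant.

Its harmonic form stands at a barrier of 29.4 kcal/mol in free energy (harmonic, 1 atm) above the reactant at its lowest located minimum at ωB97M-V/def2-TZVP//B3LYP-D3(BJ)/def2-SVP in the gas phase. With the low modes treated after Grimme, the result is a barrier of 29.4 kcal/mol in free energy (low modes after Grimme, 1 atm) above the reactant at its lowest located minimum at ωB97M-V/def2-TZVP//B3LYP-D3(BJ)/def2-SVP in the gas phase. The other standard state comes with a barrier of 29.4 kcal/mol in free energy (harmonic, 1 M) above the reactant at its lowest located minimum at ωB97M-V/def2-TZVP//B3LYP-D3(BJ)/def2-SVP in the gas phase and a barrier of 29.4 kcal/mol in free energy (low modes after Grimme, 1 M) above the reactant at its lowest located minimum at ωB97M-V/def2-TZVP//B3LYP-D3(BJ)/def2-SVP in the gas phase.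

The step leads to the dienol `C=C(/C=C(/C)O)[Si](C)(C)C`.

The geometry calculation has a 10.3 kcal/mol reaction energy in electronic energy between the minima at the two ends of the path at B3LYP-D3(BJ)/def2-SVP in the gas phase.

The step carries a 9.5 kcal/mol reaction energy in electronic energy between the minima at the two ends of the path at ωB97M-V/def2-TZVP//B3LYP-D3(BJ)/def2-SVP in the gas phase.

Its two species show a 9.5 kcal/mol reaction energy in electronic energy between the reactant and the product, each at its lowest located minimum at ωB97M-V/def2-TZVP//B3LYP-D3(BJ)/def2-SVP in the gas phase.

The blind forecast of 8.0 kcal/mol for the reaction energy in electronic energy between the reactant and the product, each at its lowest located minimum at ωB97M-V/def2-TZVP//B3LYP-D3(BJ)/def2-SVP in the gas phase came out 1.5 kcal/mol too low, which counts as a hit.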